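`CCC(C)(C)[C:3]#[CH:1].Cl[B:2](Cl)[Cl:6]`

Notes on the haloboration step, starting from the drawing. C1 is the terminal alkyne carbon and carries one hydrogen. C3 is the internal alkyne carbon, and its neighbour is a quaternary carbon bearing two methyl groups and an ethyl group. B2 carries three chlorines, and the one labelled Cl6 is the one that moves.

The reaction as drawn: `CCC(C)(C)[C:3]#[CH:1].Cl[B:2](Cl)[Cl:6]>>CCC(C)(C)/[C:3](=[CH:1]/[Cl:6])[B:2](Cl)Cl`.

Two bonds form and one breaks: C3-B2 forms, C1-Cl6 forms, B2-Cl6 breaks. On the right, C3-C1 is drawn as a double bond, with boron on C3 and Cl6 on C1.

As drawn, from left to right, this step is a haloboration of an alkyne, boron and the halogen adding to one side over four centres.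

From the structures one would expect the path to begin with the alkyne's pi system giving into the empty orbital on boron. The forecaster reasoned that C3-B2 would tighten first. As C3-B2 shortened, positive character should build on C1, and C1 should then pull the chlorine off boron. The forecaster reasoned that donation from the alkyl group on C3 would lower the cost of that charge separation. The forecaster thought the short and strong boron-chlorine bond would make the chlorine less willing to leave. The forecaster judged the height of the barrier from these two effects. It expected the chlorine to be released from boron before C1 had captured it, so B2-Cl6 should change ahead of C1-Cl6. The transition state should sit near the middle of the path. The path should run in two stages through one saddle: boron would attach, and chlorine would then migrate.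

On to the calculation. Barriers are counted from the complex of the two partners; unless something else is named they are given in electronic energy, in the gas phase, at B3LYP-D3(BJ)/def2-SVP. Bond orders are Wiberg bond orders in the IAO basis and charges are IAO charges.

Where does the transition state lie? The transition state lies at 47% of the stretch of the path in which the bonds change. As to position, the blind forecast that the transition state would be central holds: the three forming and breaking bonds have made 42% of their change in bond order at the transition state, on average: by that measure (under 40% early, over 60% late) it is central; where it lies on the way, in per cent of the stretch, is another measure.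

Watch C3-B2 against B2-Cl6: at 50% of the stretch of the path in which the bonds change the electronic energy at B3LYP-D3(BJ)/def2-SVP in the gas phase is 19.5 kcal/mol above the complex of the two partners, with C3-B2 at 1.68 Å (bond order 0.69), C1-Cl6 at 2.39 Å (0.30), B2-Cl6 at 1.95 Å (0.78).

How high is the climb? The calculation puts it at a barrier of 22.3 kcal/mol in electronic energy above the complex of the two partners at ωB97M-V/def2-TZVP//B3LYP-D3(BJ)/def2-SVP in the gas phase. Beside it stands a barrier of 19.7 kcal/mol in electronic energy above the complex of the two partners at B3LYP-D3(BJ)/def2-SVP in the gas phase. The blind forecast of 14.0 kcal/mol for the barrier in electronic energy above the complex of the two partners at B3LYP-D3(BJ)/def2-SVP in the gas phase was 5.7 kcal/mol too low.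

Do the bonds change together or one after the other? Along the path C3-B2 changes before C1-Cl6, and along the path B2-Cl6 lags behind C3-B2. Now the two bonds of Cl6: the blind forecast that B2-Cl6 would change before C1-Cl6 along the path does not hold: along the path C1-Cl6 and B2-Cl6 change together. The forecast that the path would run in two stages holds: the path runs in two stages through a single transition state, with no minimum between them.

Then C1-Cl6 and B2-Cl6 again: at 98% of the stretch of the path in which the bonds change the electronic energy at B3LYP-D3(BJ)/def2-SVP in the gas phase is 3.8 kcal/mol below the complex of the two partners, with C3-B2 at 1.56 Å (bond order 0.95), C1-Cl6 at 1.80 Å (0.98), B2-Cl6 at 2.58 Å (0.15).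

The point at 98% of that stretch is not the path's end: its energy stands 7.2 kcal/mol above the minimum at the product end of the path. The calculation gives a reaction energy in electronic energy between the minima at the two ends of the path at B3LYP-D3(BJ)/def2-SVP in the gas phase that comes to -11.0 kcal/mol.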